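`CN(C)C(=O)[C:6](/[CH:9]=[N:3]/C)=[N+:8]=[N-:2]`

The groups on the reacting atoms can be read directly off the drawing: C6 carries a dimethylamide group through its carbonyl carbon, C9 carries a hydrogen, and N3 carries a methyl group, while N8 and N2 carry no substituent. The labelled reaction is `CN(C)C(=O)[C:6](/[CH:9]=[N:3]/C)=[N+:8]=[N-:2]>>CN(C)C(=O)[c:6]1[cH:9][n:3](C)[n:2][n:8]1`. The reactant, `C/N=C/C(=[N+]=[N-])C(=O)N(C)C`, is an open chain, and the product is `CN(C)C(=O)c1cn(C)nn1`. The step drawn here, read from left to right, is a ring closure of an alpha-diazoimine to a 1,2,3-triazole.

In the reactant, C6 is bonded to the carbonyl carbon of the amide and to C9, and it is joined by a double bond to N8. N8 carries a formal positive charge and N2 a formal negative charge, and the molecule as a whole is neutral. N2 is the terminal atom of the diazo group and is bonded to N8 alone. C9 is joined to N3 by the double bond of the imine, and N3 is bonded to C9 and to its methyl carbon.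

Read along the chain, the atoms N2, N8, C6, C9 and N3 form an open sequence with N2 at one end and N3 at the other. Joining these two ends closes a ring, so the one bond that must form is N3-N2. No bond breaks, and no atom enters or leaves. The other changes are changes of bond order within the sequence. Drawn with alternating bonds, the product shows how they run: C9-C6, a single bond in the reactant, rises to a double bond, and N3-C9 and C6-N8 each drop to a single bond. N8 and N2 stay bonded to each other.

The product is a neutral five-membered ring of two carbon and three nitrogen atoms, and it carries no formal charges. In this ring N3 stands between C9 and N2 and keeps its methyl group. C9 keeps its hydrogen, and C6 keeps the dimethylamide group.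

A bond's progress is the share made of its change in Wiberg bond order from end to end of the path; the energies, electronic, in the gas phase, at B3LYP-D3(BJ)/def2-SVP, count from the minimum at the reactant end of the path. The barrier comes to 5.7 kcal/mol, the reaction energy to -23.4 kcal/mol. The saddle point in numbers: N3-N2 2.30 Å (bond order 0.28). There the forming bond has come 20% of its way; in its class, 54 steps computed alike, the median is 20% and eight of ten lie between 16% and 23%: this step lies inside that span. Up to a reaction energy of -22.4 kcal/mol, their median, these steps make up the more downhill half, with saddle points at a median of 19%; the other half at 21%: in this class the bonds have come less far at the saddle points of the more downhill steps; this step is of the more downhill half. Three classes computed alike, in the order of their median reaction energies, each with that median and with the median of how far the bonds have come at its saddle points: a 1,3-dipolar cycloaddition of a nitrile ylide to an alkyne, 46 steps: -91.5 kcal/mol, 16%; this step's class, 54 steps: -22.4 kcal/mol, 20%; a Diels-Alder reaction of an azine with an alkene, 210 steps: -7.0 kcal/mol, 42%. On a next step of this step's class allow for 4 points to either side of the class's median: eight of ten or more of its steps lie within that; less far the more downhill that next step is. At the more reliable ωB97M-V/def2-TZVP the median reaction energy for the Diels-Alder reaction of an azine with an alkene would be about -13 kcal/mol in place of -7.0 kcal/mol.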